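Student: How high is the barrier for closing `CN1CC=C(N)N=C1N` to `CN1CC2C(N)=NC21N`, and what does the transition state look like?

Tutor: Let us begin with what the forecaster could see, and what it could see nothing of. It had the two structures, the list of bonds that change, the method and the medium. It had no energy, no length and no bond order from the calculation.

Here is the step with its labels: `CN1C[CH:2]=[C:1](N)[N:6]=[C:3]1N>>CN1C[CH:2]2[C:3]1(N)[N:6]=[C:1]2N`. The reactant is a six-membered ring. C3 carries an amino group and is bonded to the methylated nitrogen and to N6. C2 is one end of the double bond to C1, and C1 carries the other amino group. C3 and C2 lie across the ring from each other, with C1 and N6 between them on one side. In the step C3-C2 forms. C1-C2 drops to a single bond, C1-N6 rises to a double bond, and C3-N6 drops to a single bond. The four labelled atoms then make a four-membered ring, fused to a second four-membered ring that holds the methylated nitrogen.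

The forecaster reasoned that the bicyclic product should lie well above the conjugated reactant in energy. It reasoned that the nitrogen groups would support the conjugated ring more than the closed form. The forecaster expected the forward barrier to be that energy difference with the barrier of the reverse opening on top. The forecaster inferred that the transition state would look like the product, and it expected the new bond to be substantially developed there. The two carbons should therefore already stand near each other at the saddle point, in the forecaster's view.

Now the calculation, geometry before energy. It gives C3-C2 measuring 1.98 Å at the transition state, and then C3-C2 measuring 1.59 Å at the product end of the path. A word on terms: by bond order is meant the Wiberg bond order in the IAO basis, by charge the IAO charge, at B3LYP-D3(BJ)/def2-SVP. At the saddle point the calculation gives a C3-C2 bond order of 0.52 at the transition state, and C3-C2 has made 56% of its change in bond order. The neighbouring bonds show a C1-C2 bond order of 1.07 and a C1-N6 bond order of 1.56. As for the course of the path, along the path the bonds change in one stage.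

For the energies a convention is needed: unless something else is named, an energy here is an electronic energy at ωB97M-V/def2-TZVP on geometries from B3LYP-D3(BJ)/def2-SVP in the gas phase, and a barrier is counted from the minimum at the reactant end of the path. The calculation gives a barrier of 52.2 kcal/mol in electronic energy above the minimum at the reactant end of the path at ωB97M-V/def2-TZVP//B3LYP-D3(BJ)/def2-SVP in the gas phase. For the step as a whole it gives a reaction energy of 41.0 kcal/mol in electronic energy between the minima at the two ends of the path at ωB97M-V/def2-TZVP//B3LYP-D3(BJ)/def2-SVP in the gas phase.

The verdicts come item by item. On the barrier: the blind forecast of 56.0 kcal/mol for the barrier in electronic energy above the minimum at the reactant end of the path at ωB97M-V/def2-TZVP//B3LYP-D3(BJ)/def2-SVP in the gas phase came out 3.8 kcal/mol too high. On the length of the new bond: the blind forecast of 2.05 Å for C3-C2 at the transition state came out 0.07 Å too long, which counts as a hit. On the position of the saddle point: the blind forecast that the transition state would be late does not hold: the saddle point is central.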